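The ring of `COC(=O)C[C@@H:5]1[CH:2]=[CH:7][CH2:4]O1` has five members: one oxygen and four carbons. C5 is bonded to the ring oxygen, to C2, to H5 and to a methylene group, and that methylene group carries the ester group. C4 stands on the other side of the ring oxygen and is bonded to C7, to H4 and to a second hydrogen. C2 and C7 are the two carbons of the ring's double bond, with C2 next to C5 and C7 next to C4, and each of them carries one hydrogen. The two hydrogens that leave therefore stand on the two carbons joined to the oxygen, and the ester group is one methylene group away from C5.

As drawn, from left to right, this step is a loss of dihydrogen from a five-membered ring (a 1,4-elimination across the ring).

On the right of the arrow stand `COC(=O)C[c:5]1[cH:2][cH:7][cH:4]o1` and `[H][H]`. H5-C5 breaks and C4-H4 breaks, and the new bond is H5-H4. C5-C2 rises to a double bond, C7-C4 rises to a double bond, and C2-C7 drops to a single bond. The ring keeps its five members and its oxygen, C4 keeps its second hydrogen, and the methylene group and the ester group stay on C5.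

Where on the path does the transition state lie, and how high is it? By bond order is meant the Wiberg bond order in the IAO basis, by charge the IAO charge. For the heights, energies are given in electronic energy at B3LYP-D3(BJ)/def2-SVP in the gas phase, unless something else is named, and a barrier is counted from the minimum at the reactant end of the path. The atoms to watch are H5 and H4, each with the bond that ties it to its carbon. At 27% of the stretch of the path in which the bonds change the electronic energy at B3LYP-D3(BJ)/def2-SVP in the gas phase is 47.9 kcal/mol above the minimum at the reactant end of the path, with H5-H4 at 1.21 Å (bond order 0.26), H5-C5 at 1.42 Å (0.60), C4-H4 at 1.40 Å (0.62). The next place to look is the saddle point itself: the transition state lies at 37% of the stretch of the path in which the bonds change. Judged by how far the bond changes have come, the transition state is central. The climb to it comes out as a 50.7 kcal/mol barrier in electronic energy above the minimum at the reactant end of the path at B3LYP-D3(BJ)/def2-SVP in the gas phase. Beside it stands a 53.6 kcal/mol barrier in electronic energy above the minimum at the reactant end of the path at ωB97M-V/def2-TZVP//B3LYP-D3(BJ)/def2-SVP in the gas phase.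

Do H5-C5, C4-H4 and H5-H4 change together or one after the other? In the calculation, along the path the bonds change in one stage. The two bonds that break at the ring carbons make one pair to compare: along the path H5-C5 and C4-H4 change together. The bond that breaks at H5 and the bond that forms there make the other pair: along the path H5-C5 and H5-H4 change together. For the pair on the ring, H5-C5 and C4-H4 are about equally far along at the transition state.

Which bonds are there to read beyond the transition state? The same three: H5-H4 between the two hydrogens, and H5-C5 and C4-H4 between each hydrogen and its carbon. At 96% of the stretch of the path in which the bonds change the electronic energy at B3LYP-D3(BJ)/def2-SVP in the gas phase is 24.7 kcal/mol above the minimum at the reactant end of the path, with H5-H4 at 0.77 Å (bond order 0.93), H5-C5 at 2.10 Å (0.05), C4-H4 at 2.11 Å (0.05). At 96% of that stretch the path is not yet at its end: the energy there lies 13.0 kcal/mol above the minimum at the product end of the path. The step has a reaction energy in electronic energy between the minima at the two ends of the path at B3LYP-D3(BJ)/def2-SVP in the gas phase that comes to 11.7 kcal/mol.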